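`CC(C)([C:3](C)=[O:13])[CH2:7][OH:6]>>CC(C)([CH:3](C)[OH:13])[CH:7]=[O:6]` is the first reaction, and `[H]/[N:12]=[C:4](/[CH:8]=[C:15](C)C)[NH:10]C>>C[C:15](C)([CH:8]=[C:4]=[NH:12])[NH:10]C` is the second reaction. Between the double hydrogen shift that turns a hydroxy ketone into a hydroxy aldehyde and the shift of a methylamino group along the carbon chain of an amidine, which has the higher barrier, in electronic energy and again in free energy, and by how much?

Take the hydroxy ketone apart, `C[C:3](=[O:13])C(C)(C)[CH2:7][OH:6]`. A quaternary carbon carries two methyl groups and two arms. One arm is an acetyl group: the carbonyl carbon C3, its methyl group and the carbonyl oxygen O13. The other arm is a hydroxymethyl group: the methylene carbon C7, which bears H7 among its hydrogens, and the hydroxyl oxygen O6 with its hydrogen H6. Its hydrogens sit on the methyl groups, on C7 and on O6.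

Two hydrogens cross from one arm to the other. H7 goes from carbon to carbon: C7-H7 breaks and C3-H7 forms. H6 goes from oxygen to oxygen: O6-H6 breaks and O13-H6 forms. C7-O6 rises to a double bond, and C3-O13 drops to a single bond. The arms have traded jobs: the alcohol carbon of the start is now an aldehyde carbon, and the ketone carbon now carries a hydroxyl group, a hydrogen and its methyl group. The product is the hydroxy aldehyde `C[CH:3]([OH:13])C(C)(C)[CH:7]=[O:6]`. The reacting atoms C3, O13, H6, O6, C7 and H7 make a ring of six at the transition state.

Now the amidine, `[H]/[N:12]=[C:4](/[CH:8]=[C:15](C)C)[NH:10]C`. C4 is the amidine carbon. It is doubly bonded to the imine nitrogen N12, which carries a hydrogen, and singly bonded to N10, which carries a hydrogen and a methyl group. Its remaining neighbour is the alkene carbon C8, and C8 is doubly bonded to C15, which bears two methyl groups. The hydrogens of this molecule sit on the methyl groups, on C8, on N10 and on N12.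

Here the methylamino group is what moves: N10-C4 breaks and N10-C15 forms. C4-C8 rises to a double bond, and C15-C8 drops to a single bond. C4-N12 is drawn double on both sides. The new feature at the end is a cumulated chain, C8 doubly bonded to C4 and C4 doubly bonded to N12, which makes the product a ketenimine, `C[NH:10][C:15](C)(C)[CH:8]=[C:4]=[NH:12]`. The methylamino group now stands on the carbon with the two methyl groups. The reacting atoms N10, C4, C8 and C15 make a ring of four at the transition state, and C4-N12 lies outside that ring.

Side by side, then. Neither drawing has a ring, neither has a formal charge, and each product carries the same atoms as its starting material. Both drawings have a carbon with two methyl groups: in the hydroxy ketone it lies between the arms and none of its bonds changes, and in the amidine it is C15, where N10 arrives. In the hydroxy ketone hydrogens move and the heavy atoms stay linked as they were. In the amidine a nitrogen moves, and every hydrogen stays on the atom that carried it. The heteroatoms are oxygens in one drawing and nitrogens in the other.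

For the pairing itself: in the first reaction a hydrogen is among the atoms whose bonds form or break, in the second reaction none is; both start from one molecule and end as one; the two are paired because their electronic barriers lie within 5.0 kcal/mol, their heavy atoms within three, they share no molecule and are not of one class.

The level is ωB97M-V/def2-TZVP on geometries from B3LYP-D3(BJ)/def2-SVP in the gas phase throughout; each barrier is counted from the minimum at the reactant end of the path. A frequency calculation at B3LYP-D3(BJ)/def2-SVP gives the zero-point and thermal terms; the temperature is 298.15 K.

From electronic energy to free energy, the first reaction's barrier in kcal/mol reads 56.4 (electronic energy), 51.6 (zero-point energy added), 51.0 (enthalpy), 52.5 (free energy, harmonic, 1 atm), 52.2 (free energy, low modes after Grimme, 1 M). From electronic energy to free energy, the second reaction's barrier in kcal/mol reads 59.5 (electronic energy), 57.5 (zero-point energy added), 57.1 (enthalpy), 57.9 (free energy, harmonic, 1 atm), 58.1 (free energy, low modes after Grimme, 1 M). From 1 atm to 1 M neither free-energy barrier moves: in each reaction one species becomes one saddle point. Apart from the standard state, the last step moves the first reaction's barrier by -0.3 and the second's by +0.2 kcal/mol: the low modes' treatment after Grimme.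

In electronic energy the second reaction's barrier is the higher by 3.1 kcal/mol, in free energy (low modes after Grimme, 1 M) by 5.9 kcal/mol: the gap has grown by 2.8 kcal/mol. Zero-point energy changes the first reaction's barrier less the second's by -2.8, the step to enthalpy by -0.2, the step to free energy by +0.7 and the last step by -0.5 kcal/mol; a plus raises the first reaction's barrier against the second's. No other step moves the gap as far as zero-point energy does; among pairs of this kind (a hydrogen at the changing bonds in one reaction alone; both from one molecule to one) chosen as this one is, computed alike, in which one step leads at all, it is that step in 74 of every 100; zero-point energy and the step to free energy pull against each other. Adding zero-point energy moves the first reaction's barrier by -4.8 and the second reaction's by -2.0 kcal/mol: the first reaction's step is the lower.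

In the hydroxy ketone, C7-H7 sits on the methylene carbon of the hydroxymethyl arm, right beside the hydroxyl oxygen O6.

Counted off the drawings, the first reaction has twelve bonds to hydrogen at its start and the second twelve. Above 2,500 cm-1 the first reaction has twelve modes in the reactant and ten at the saddle point, the second twelve and twelve; in both the first count equals the number of bonds to hydrogen atoms; C7-H7 and O6-H6, the two bonds to hydrogen that break in the first reaction, stand beside two such modes that are missing at its saddle point; the second reaction has no bond to hydrogen that breaks and keeps every such mode. The first reaction's zero-point step has -9.7 from the modes above 2,500 cm-1 and +4.9 kcal/mol from all other modes together, the second's 0.0 and -2.0 kcal/mol: the part of the modes above 2,500 cm-1 is the lower in the first reaction. As in 79 of 100 pairs of this kind, the reaction with a hydrogen among the atoms whose bonds form or break has the lower zero-point step; this share is counted over all pairs of the kind, and asks only which zero-point step is the lower. The modes above 2,500 cm-1 are the stretches of the bonds to hydrogen; in the first reaction the two bonds to hydrogen that break have no such stretch at the saddle point, and these stretches' zero-point energy comes off the barrier; the modes above 2,500 cm-1 put 9.7 kcal/mol between the two zero-point steps, and all other modes together close 6.9 kcal/mol of that gap again.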